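`C[c:8]1[n:9][n:1][cH:10][n:3][n:11]1.[CH:2]#[CH:4]`

What happens to this reaction when the hydrogen on C2 of the acetylene partner is swapped for a 2-thienyl group?

Let us begin with the bonds that have to be made and broken. In `C[c:8]1[n:9][n:1][cH:10][n:3][n:11]1.[CH:2]#[CH:4]>>C[C@@:8]12[N:9]=[N:1][C@@H:10]([N:3]=[N:11]1)[CH:4]=[CH:2]2` two new bonds form, C8-C2 and C10-C4, and no bond breaks outright as drawn. Look at what the other bonds do in the drawing. C2-C4 goes from a triple bond to a double bond, and N9-N1 and N11-N3 gain double-bond character. The methyl-bearing C8 and the hydrogen-bearing C10 both end up joined to the new two-carbon bridge.

Now make the one change. The ring partner `Cc1nncnn1` stays as it is, and the acetylene becomes `[CH:4]#[C:2]c1cccs1`. The 2-thienyl group stands on C2, directly on an atom that gains a bond, and C4 keeps its hydrogen. That leaves two questions to work through. What does the group do to the barrier? And do the two new bonds still grow evenly at the transition state?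

Take the energy question to begin with. The level is ωB97M-V/def2-TZVP//B3LYP-D3(BJ)/def2-SVP in the gas phase, the energies are given in electronic energy and a barrier is counted from the separated molecules, unless something else is named. In the calculation, going from the hydrogen member to the 2-thienyl member raises the barrier in electronic energy above the separated molecules at ωB97M-V/def2-TZVP//B3LYP-D3(BJ)/def2-SVP in the gas phase by 1.1 kcal/mol, from 17.9 kcal/mol to 19.0 kcal/mol.

Then go to the transition states and take the bonds one at a time. Bond orders are Wiberg bond orders in the IAO basis, at B3LYP-D3(BJ)/def2-SVP. The group stands on C2. The bond to ask about next is C8-C2, the one that reaches that carbon. At this bond, the share of its change in bond order that C8-C2 has made at the transition state of the 2-thienyl member, 16%, is smaller than that at the transition state of the hydrogen member, 30%. Now cross to the other end of the acetylene, where C10-C4 reaches the carbon that still bears its hydrogen. There, the share of its change in bond order that C10-C4 has made at the transition state of the 2-thienyl member, 43%, is larger than that at the transition state of the hydrogen member, 31%.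

How do the two bonds stand against each other inside each member? For the parent acetylene, at the transition state of the hydrogen member, C10-C4 and C8-C2 are about equally far along. With the group in place, at the transition state of the 2-thienyl member, C8-C2 is less advanced than C10-C4. One number puts this evenness on a scale: the synchronicity at the transition state of the 2-thienyl member, 0.55, is smaller than that at the transition state of the hydrogen member, 0.97.

What about the two bonds taken as a pair? Here the mean share of their change in bond order that the two forming bonds have made at the transition state of the hydrogen member, 31%, and that at the transition state of the 2-thienyl member, 29%, are about the same, and the transition state is early in both members.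

Where does the step end? At the product side, the reaction energy in electronic energy between the separate, relaxed molecules of the two sides at ωB97M-V/def2-TZVP//B3LYP-D3(BJ)/def2-SVP in the gas phase for the hydrogen member, -40.6 kcal/mol, is lower than that for the 2-thienyl member, -38.4 kcal/mol.

One more look at the barrier, this time from the calculation that produced the geometries: the barrier in electronic energy above the separated molecules at B3LYP-D3(BJ)/def2-SVP in the gas phase for the 2-thienyl member, 12.0 kcal/mol, is lower than that for the hydrogen member, 14.2 kcal/mol.

Which of the shares of the new bonds goes along with the barrier in this pair?

In this pair the lower barrier in electronic energy above the separated molecules at ωB97M-V/def2-TZVP//B3LYP-D3(BJ)/def2-SVP in the gas phase goes with the smaller share of its change in bond order that C10-C4 has made at the transition state.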